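The reactant end of the path holds two partners, and in each of them every bond is as drawn. The whole change, with the reacting atoms labelled, is `C=C/[CH:1]=[N+:5](\C)[CH2-:7].C/[CH:8]=[CH:2]/OC(F)(F)F>>C=C[C@H:1]1[N:5](C)[CH2:7][C@@H:8](C)[C@@H:2]1OC(F)(F)F`.

As drawn, from left to right, this step is a 1,3-dipolar cycloaddition of an azomethine ylide to an alkene.

The azomethine ylide is `C=C/[CH:1]=[N+:5](\C)[CH2-:7]`. Its middle atom is N5, which carries a methyl group and a positive formal charge. N5 is joined to C1 by a double bond and to C7 by a single bond. C7 is a methylene end with a negative formal charge, and C1 carries one hydrogen and a vinyl group.

The alkene is `C/[CH:8]=[CH:2]/OC(F)(F)F`. Its double bond joins C2 and C8. C8 carries a methyl group and one hydrogen. C2 carries one hydrogen and an oxygen, and that oxygen bears the trifluoromethyl group. Neither partner holds a ring.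

The product is `C=C[C@H:1]1[N:5](C)[CH2:7][C@@H:8](C)[C@@H:2]1OC(F)(F)F`. Here C1 is bonded to C2 and C7 is bonded to C8, so a ring closes. That ring holds five atoms: C1, N5, C7, C8 and C2. The vinyl group stays on C1, the methyl groups stay on N5 and C8, and the oxygen with its trifluoromethyl group stays on C2. Two bonds form, C1-C2 and C7-C8. As drawn, C1-N5 drops to a single bond, and C2-C8 drops to a single bond. The product as drawn carries no formal charge on N5 or C7, and C1, C2 and C8 are drawn as stereocentres.

With the structures read, the path itself comes next. Here the level is B3LYP-D3(BJ)/def2-SVP in the gas phase, energies are told in electronic energy and a barrier is measured from the complex of the two partners, save where something else is named. Bond orders are Wiberg bond orders in the IAO basis.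

How far apart are C1 and C2, and C7 and C8, near the start of the stretch in which the bonds change? The point at 3% of the stretch of the path in which the bonds change has an electronic energy at B3LYP-D3(BJ)/def2-SVP in the gas phase of 2.3 kcal/mol above the complex of the two partners, with 2.76 Å for C1-C2 (bond order 0.07), 2.68 Å for C7-C8 (0.09).

Where does the transition state lie on that stretch? The transition state is reached at 31% of the stretch of the path in which the bonds change.

How high is it? The saddle point comes at a barrier of 5.6 kcal/mol at B3LYP-D3(BJ)/def2-SVP in the gas phase, in electronic energy, above the complex of the two partners. Beside it stands a barrier of 7.2 kcal/mol at ωB97M-V/def2-TZVP//B3LYP-D3(BJ)/def2-SVP in the gas phase, in electronic energy, above the complex of the two partners.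

How far have the two forming bonds come at that saddle point? At the transition state the two forming bonds stand, on average, at 26% of their change in bond order; under 40% counts as early and over 60% as late, so it is early; the per cent of the stretch measures something else, the place on the way. The path has a single stage.

At the close of the stretch, how far apart are C1 and C2, and C7 and C8? The point at 100% of the stretch of the path in which the bonds change has an electronic energy at B3LYP-D3(BJ)/def2-SVP in the gas phase of 37.4 kcal/mol below the complex of the two partners, with 1.70 Å for C1-C2 (bond order 0.89), 1.55 Å for C7-C8 (0.97). The path goes on beyond the point at 100% of that stretch: the energy there is still 14.8 kcal/mol above the minimum at the product end of the path. For the whole step, the calculation gives a reaction energy of -52.2 kcal/mol at B3LYP-D3(BJ)/def2-SVP in the gas phase, in electronic energy, between the minima at the two ends of the path. For steps of this kind the more reliable ωB97M-V/def2-TZVP puts the reaction energy about 9 kcal/mol lower than B3LYP-D3(BJ)/def2-SVP does, which would make it about -61 kcal/mol for this step.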